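Look at the board with me and read the step from left to right: `CC/[CH:8]=[N+:9](/C)[CH2-:5].C/[CH:7]=[CH:4]/C>>CC[C@H:8]1[N:9](C)[CH2:5][C@H:4](C)[C@H:7]1C`. What came first to the forecaster's mind? The forecaster thought that the charged chain C5, N9, C8 would be a strong electron donor with a high-lying occupied orbital. As drawn, from left to right, this step is a 1,3-dipolar cycloaddition of an azomethine ylide to an alkene. Partner A is `[CH2-:5]/[N+:9](C)=[CH:8]\CC`, which bears C5, C8 and N9, and partner B is `C/[CH:7]=[CH:4]/C`, which bears C4 and C7.

Now read the drawing for yourself. You see two new bonds: C8-C7 forms and C5-C4 forms. The product is a ring of five atoms, N9, C5, C4, C7 and C8. C5 is a bare methylene with the formal negative charge, N9 carries the formal positive charge and a methyl group, C8 carries an ethyl group, and C4 and C7 each carry a methyl group.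

Which new bond should be the shorter one at the saddle point? The forecaster reasoned that C5 would be the more eager end, with its charge the most localized and no substituent on it. It expected C5-C4 to be the shorter bond at the transition state and C8-C7 to be the longer one.

How high should the climb be? The forecaster reasoned that partner B would offer no acceptor to pull charge, and it concluded that the orbital match should be only moderate. The forecaster expected a real barrier that the reactivity of partner A should hold down.

And where on the path should the saddle point sit? The forecaster reasoned that ring closure would release a great deal of energy because the charges would be neutralized, and it concluded that the transition state should be early, with both new bonds still long.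

Now turn to the calculation. Unless the sentence names something else, read every energy as electronic energy at ωB97M-V/def2-TZVP on geometries from B3LYP-D3(BJ)/def2-SVP in the gas phase and every barrier as measured from the complex of the two partners.

How high is the climb? Keeping the structures of the saddle point and of the minima on both sides as B3LYP-D3(BJ)/def2-SVP gave them, the barrier in electronic energy above the complex of the two partners in the gas phase is 7.8 kcal/mol at B3LYP-D3(BJ)/def2-SVP, 7.9 kcal/mol at M06-2X/6-31G(d), 10.7 kcal/mol at ωB97X-D/6-311+G(d,p), 9.5 kcal/mol at ωB97X-D/def2-SVP and 10.3 kcal/mol at ωB97M-V/def2-TZVP. The blind forecast of 14.0 kcal/mol for the barrier in electronic energy above the complex of the two partners at ωB97M-V/def2-TZVP//B3LYP-D3(BJ)/def2-SVP in the gas phase lies 3.7 kcal/mol over the calculated value.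

And the far end of the path? The step comes with a reaction energy of -65.5 kcal/mol at ωB97M-V/def2-TZVP//B3LYP-D3(BJ)/def2-SVP in the gas phase, in electronic energy, between the minima at the two ends of the path.

What does it cost to bring the partners into the shape of the saddle point? The electronic distortion energy of partner A at B3LYP-D3(BJ)/def2-SVP in the gas phase, 9.4 kcal/mol, and that of partner B, 8.5 kcal/mol, are about the same. Set beside that cost, the calculation has an electronic interaction energy of -15.3 kcal/mol between the two distorted partners at the transition state at B3LYP-D3(BJ)/def2-SVP in the gas phase.

Next, the orbitals of the separate molecules. On one side you find the HOMO of partner A at -4.1 eV at B3LYP-D3(BJ)/def2-SVP and the LUMO of partner A at 0.1 eV at B3LYP-D3(BJ)/def2-SVP. On the other side you find the HOMO of partner B at -6.6 eV at B3LYP-D3(BJ)/def2-SVP and the LUMO of partner B at 0.7 eV at B3LYP-D3(BJ)/def2-SVP. Across the two partners, the gap from the HOMO of partner B to the LUMO of partner A at B3LYP-D3(BJ)/def2-SVP, 6.6 eV, is larger than the gap from the HOMO of partner A to the LUMO of partner B at B3LYP-D3(BJ)/def2-SVP, 4.8 eV.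

Now the saddle point itself, where the reacting atoms form a ring of five atoms. Begin with the bond at C5. The optimised structure has a C5-C4 distance of 2.42 Å at the transition state. The forecast of 2.20 Å for C5-C4 is 0.22 Å shorter than the calculated value.

Now the other new bond, where the saddle point shows a C8-C7 distance of 2.53 Å. The forecast of 2.40 Å for C8-C7 is 0.13 Å shorter than the calculated value and counts as a hit. Side by side, C5-C4 at the transition state, 2.42 Å, is shorter than C8-C7, 2.53 Å. The finished bonds come to a C5-C4 distance of 1.53 Å at the product end of the path and a C8-C7 distance of 1.55 Å.

How far have the bonds come? For that you need one more convention: by bond order is meant the Wiberg bond order in the IAO basis, by charge the IAO charge, at B3LYP-D3(BJ)/def2-SVP. At the saddle point you have C8-C7 with a bond order of 0.25 at the transition state and C5-C4 with a bond order of 0.28. The bonds that were there from the start show C8-N9 with a bond order of 1.31, C5-N9 with a bond order of 1.31 and C7-C4 with a bond order of 1.62.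

Does charge move between the partners? Yes: partner A has given up 0.13 e of charge at the transition state, and partner B has taken up 0.13 e of charge at the transition state.

Over the whole path, C8-C7 stands at 26% of its change in bond order at the transition state, and C5-C4 stands at 28% of its change in bond order. At the transition state, C5-C4 and C8-C7 are about equally far along. The two forming bonds have made 27% of their change in bond order on average at the transition state. Along the path the bonds change in one stage. The blind forecast that the transition state would be early holds: this is an early transition state.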